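Which bonds change, and between which atoms, when this nitrone adds to this imine, and what barrier does the calculation give for that step?

In the nitrone `C/[CH:5]=[N+:1](/C)[O-:4]`, C5 bears a methyl group and one hydrogen and is joined to N1 by a double bond; N1 bears a methyl group and a formal positive charge, and O4, bound to N1, bears a formal negative charge. In the imine `C/[N:2]=[CH:9]/CC(F)F`, N2 bears a methyl group and is joined by a double bond to C9, which bears one hydrogen and a methylene group that carries a difluoromethyl group. The product as drawn is `C[C@H:5]1[N:1](C)[O:4][N:2](C)[C@H:9]1CC(F)F`.

The step drawn here, read from left to right, is a 1,3-dipolar cycloaddition of a nitrone to an imine. This way round is one of two ways in which these two partners could add; calculation alone does not settle which way such partners take in an experiment.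

C5-C9 forms between the carbon ends of the two partners. O4-N2 forms between the nitrone oxygen and the imine nitrogen. C5-N1 drops to a single bond, and C9-N2 drops to a single bond. The product is a five-membered ring of C5, N1, O4, N2 and C9, and N1 and O4 carry no formal charge in it. C5 and C9 are stereocentres in the product. The shape of the transition state is endo.

As its zero a barrier has the separated molecules; one level serves throughout, B3LYP-D3(BJ)/def2-SVP, and the energies are electronic; every structure stays as optimised in the gas phase; a solvent model changes the energy alone. The barrier of this step is 22.4 kcal/mol in the gas phase, 24.4 kcal/mol in a conductor-like polarizable continuum model of acetonitrile, a shift of +2.0 kcal/mol with the change of medium. Among the steps counted for the class, 63 in all, the same change of medium shifts the barrier by +3.7 kcal/mol in the median, and by +2.4 kcal/mol to +4.8 kcal/mol in eight of ten; this step is not one of the counted; it lies below that span; this step carries the note above, and most steps with such a note were left out of such counts. Should a further step of the class come up, the estimate of the barrier in the conductor-like model of acetonitrile is the value in the gas phase plus 3.7 kcal/mol; the margin on that is 1.3 kcal/mol, the farthest that the span runs from its median; the margin tells how well the one medium's barrier can stand in for the other's, nothing on the continuum model's accuracy. Carried out on this step, the rule gives 22.4 kcal/mol plus 3.7 kcal/mol, that is 26.1 kcal/mol, beside 24.4 kcal/mol computed in the conductor-like model of acetonitrile, and that leaves 1.7 kcal/mol, outside the margin; without the 3.7 kcal/mol of the rule the gap is 2.0 kcal/mol.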